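Which bonds have to be made and broken in `N#C[C@H:9]1[C:2](=O)[CH:7]=[C:8]1c1ccccn1>>N#C/[CH:9]=[C:8](\c1ccccn1)[CH:7]=[C:2]=O`?

Start with the bonds: C2-C9 is the one bond that breaks, and no new bond forms between any two atoms. As drawn, from left to right, this step is an electrocyclic ring opening of a cyclobutenone to a vinylketene.

Let us read the left-hand structure slowly. It is a carbon ring of four atoms: C2 is bonded to C7, C7 to C8, C8 to C9, and C9 back to C2. C2 is the carbonyl carbon, and its oxygen stands outside the ring. C7 bears one hydrogen and is doubly bonded to C8. C8 carries a pyridine ring, attached through the ring carbon next to the pyridine nitrogen. C9 bears one hydrogen and the cyano group, and it is the one stereocentre of the molecule, drawn with a defined configuration. The carbonyl carbon C2 thus has two ring neighbours, C7 and C9, and the link that is lost is the one to C9, the carbon with the cyano group.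

Three further bonds change their order. C8-C9 rises to a double bond, C7-C8 drops to a single bond, and C2-C7 rises to a double bond. No bond inside the cyano group or the pyridine ring changes, and the carbon-oxygen bond is drawn double on both sides.

The product has no four-membered ring: it is an open chain whose new feature is the ketene end, where C2 bears two double bonds, one to C7 and one to its oxygen. C9 is now an alkene carbon and no longer a stereocentre, and the cyano group and the pyridine ring are drawn on the same side of the new C8-C9 double bond.

B3LYP-D3(BJ)/def2-SVP, gas phase, for energies, geometries and harmonic frequencies alike; in this class one molecule passes through the saddle point, and both barriers count from the minimum at the reactant end of the path. Zero-point energy is what a molecule's vibrations keep at absolute zero; a barrier takes in its change from starting point to saddle point. This reaction's barrier: 17.0 kcal/mol in electronic energy, 15.5 kcal/mol with zero-point energy; the correction is -1.5 kcal/mol. 96 reactions counted for the class: a median correction of -1.6 kcal/mol, four in five between -1.8 kcal/mol and -1.4 kcal/mol. Among these reactions a correction of -1.6 kcal/mol brought the electronic barrier to the one with zero-point energy, within a margin of 0.2 kcal/mol, in at least four cases in five. Here: 15.4 kcal/mol with the median correction, 15.5 kcal/mol by the calculation: 0.1 kcal/mol apart, inside the margin.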